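`CC(=O)N(C)[C@@H:2]1[CH2:4][C@H:11]2[CH:9]=[CH:5][C@@H:8]1[CH:6]=[CH:7]2`

Start with what you can see on the drawing. C2 carries the amide nitrogen, which also bears a methyl group and an acetyl group. Next to C2 stand C4, a methylene, and C8, a bridgehead. C4 is joined to the other bridgehead, C11. Each bridgehead also holds two alkene carbons: C5 and C6 on C8, C9 and C7 on C11.

The step as drawn is `CC(=O)N(C)[C@@H:2]1[CH2:4][C@H:11]2[CH:9]=[CH:5][C@@H:8]1[CH:6]=[CH:7]2>>CC(=O)N(C)[CH:2]=[CH2:4].[cH:11]1[cH:9][cH:5][cH:8][cH:6][cH:7]1`.

As drawn, from left to right, this step is a retro-Diels-Alder loss of an alkene from a bicyclooctadiene to an arene.

What has to change? C11-C4 and C8-C2 break, and C2-C4 rises to a double bond.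

What would you expect from the structures alone? One would expect a clear release of energy, with a benzene ring and a conjugated enamide replacing two isolated alkenes. The forecaster reasoned that the swap of two sigma bonds for two pi bonds would temper that gain. The forecaster reasoned that the saddle point should already feel part of the new ring's stabilization. It reasoned that C2 could bear partial charge or radical character, and both effects should lower the barrier.

For the numbers that now come, energies are given in electronic energy at ωB97M-V/def2-TZVP//B3LYP-D3(BJ)/def2-SVP in the gas phase, unless something else is named, and a barrier is counted from the reactant at its lowest located minimum. How high is the climb? The calculation finds a barrier of 32.9 kcal/mol in electronic energy above the reactant at its lowest located minimum at ωB97M-V/def2-TZVP//B3LYP-D3(BJ)/def2-SVP in the gas phase. The blind forecast of 36.0 kcal/mol for the barrier in electronic energy above the reactant at its lowest located minimum at ωB97M-V/def2-TZVP//B3LYP-D3(BJ)/def2-SVP in the gas phase was 3.1 kcal/mol too high.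

From where else can you count? The minimum at the reactant end of the path is a starting point of its own, and from there you get a barrier of 32.9 kcal/mol in electronic energy above the minimum at the reactant end of the path at ωB97M-V/def2-TZVP//B3LYP-D3(BJ)/def2-SVP in the gas phase.

Now hold the structures fixed and change the method. Keeping the structures of the saddle point and of the minima on both sides as B3LYP-D3(BJ)/def2-SVP gave them, the barrier in electronic energy above the reactant at its lowest located minimum in the gas phase is 25.6 kcal/mol at B3LYP-D3(BJ)/def2-SVP, 23.5 kcal/mol at B3LYP-D3(BJ)/def2-TZVP, 31.2 kcal/mol at M06-2X/6-31G(d), 34.4 kcal/mol at ωB97X-D/def2-SVP and 32.9 kcal/mol at ωB97M-V/def2-TZVP. How far does each method move the number from the geometry's own level? Take them in turn. To begin with, set against B3LYP-D3(BJ)/def2-SVP, B3LYP-D3(BJ)/def2-TZVP//B3LYP-D3(BJ)/def2-SVP lowers the barrier, counted from the reactant at its lowest located minimum, by 2.1 kcal/mol, both in electronic energy in the gas phase. Next, set against B3LYP-D3(BJ)/def2-SVP, M06-2X/6-31G(d)//B3LYP-D3(BJ)/def2-SVP raises the barrier, counted from the reactant at its lowest located minimum, by 5.6 kcal/mol, both in electronic energy in the gas phase. For the remaining comparison, set against B3LYP-D3(BJ)/def2-SVP, ωB97X-D/def2-SVP//B3LYP-D3(BJ)/def2-SVP raises the barrier, counted from the reactant at its lowest located minimum, by 8.8 kcal/mol, both in electronic energy in the gas phase.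

Does a surrounding continuum change anything? Going from the gas phase to a conductor-like polarizable continuum model of acetonitrile at B3LYP-D3(BJ)/def2-SVP, in electronic energy, moves the barrier, counted from the reactant at its lowest located minimum, by 0.2 kcal/mol, which counts as about the same. After that, going from the gas phase to the SMD (solvation model based on density) continuum model of acetonitrile at B3LYP-D3(BJ)/def2-SVP, in electronic energy, moves the barrier, counted from the reactant at its lowest located minimum, by 0.0 kcal/mol, which counts as about the same. Now the other solvent: going from the gas phase to a conductor-like polarizable continuum model of toluene at B3LYP-D3(BJ)/def2-SVP, in electronic energy, moves the barrier, counted from the reactant at its lowest located minimum, by 0.1 kcal/mol, which counts as about the same. With its second model, going from the gas phase to the SMD (solvation model based on density) continuum model of toluene at B3LYP-D3(BJ)/def2-SVP, in electronic energy, moves the barrier, counted from the reactant at its lowest located minimum, by 0.3 kcal/mol, which counts as about the same.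

Where does the step lead? The calculation reports a reaction energy in electronic energy between the minima at the two ends of the path at ωB97M-V/def2-TZVP//B3LYP-D3(BJ)/def2-SVP in the gas phase that comes to -10.7 kcal/mol. Beside it stands a reaction energy in electronic energy between the minima at the two ends of the path at B3LYP-D3(BJ)/def2-SVP in the gas phase that comes to -17.0 kcal/mol. Then comes a reaction energy in electronic energy between the separate, relaxed molecules of the two sides at ωB97M-V/def2-TZVP//B3LYP-D3(BJ)/def2-SVP in the gas phase that comes to -7.2 kcal/mol. The blind forecast of -14.0 kcal/mol for the reaction energy in electronic energy between the separate, relaxed molecules of the two sides at ωB97M-V/def2-TZVP//B3LYP-D3(BJ)/def2-SVP in the gas phase was 6.8 kcal/mol too low.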